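Methyl groups sit on three of the labelled atoms in `C/[N:8]=[C:4](C)/[CH:2]=[C:3](/C)[O:1][C:5](=O)C1CC1>>C[N:8](/[C:4](C)=[CH:2]\[C:3](C)=[O:1])[C:5](=O)C1CC1`: on N8, on C4 and on C3. C2, between C4 and C3, carries one hydrogen atom. N8 is an imine nitrogen: it bears its methyl group and is double-bonded to C4. C3 is double-bonded to C2 and single-bonded to O1, and O1 links C3 to C5, a connection that marks the left-hand structure as an enol ester. C5 is a carbonyl carbon: besides O1 it holds a doubly bonded oxygen atom, which carries no label, and a cyclopropyl group. O1 has two carbon neighbours on the left, C3 and C5. Each side of the arrow shows a single uncharged molecule, and the two structures are isomers. The chain from O1 through C3 and C2 and C4 to N8 has five atoms, with O1 and N8 at its two ends. The step drawn here, read from left to right, is a 1,5-shift of an acyl group from oxygen to nitrogen. One bond forms and one breaks in this step: N8-C5 forms, and O1-C5 breaks. C5 moves from O1 to N8, carrying its carbonyl oxygen and its cyclopropyl group with it. The bonds of the chain are redrawn as well. N8-C4 drops to a single bond, C4-C2 rises to a double bond, C2-C3 drops to a single bond, and C3-O1 rises to a double bond. In the right-hand structure N8 is an amide nitrogen with three carbon neighbours: its methyl group, C4 and C5. C4 keeps its methyl group and is an alkene carbon joined to C2, which keeps its hydrogen atom. C3 keeps its methyl group and is now a ketone carbon, with O1 as its carbonyl oxygen and C3 as the carbon of an acetyl group on C2. O1 has C3 as its one neighbour on the right. C5 and its oxygen form the amide carbonyl, and the cyclopropyl group stays bonded to C5. At B3LYP-D3(BJ)/def2-SVP in the gas phase: electronic energies, counted from the minimum at the reactant end of the path; a bond's progress is the share made of its change in Wiberg bond order between the path's two ends. 5.8 kcal/mol is the barrier, -7.5 kcal/mol the reaction energy. The saddle point in numbers: N8-C5 1.88 Å (bond order 0.43) and O1-C5 1.51 Å (bond order 0.73). There the two forming and breaking bonds have come 33% of their way on the mean; in its class, 35 steps computed alike, the median is 37% and eight of ten lie between 31% and 41%: this step lies inside that span. Halved at the median of their reaction energies, -6.4 kcal/mol, these steps show a median of 35% at the saddle points of the more downhill half and of 37% in the other half: in this class the bonds have come less far at the saddle points of the more downhill steps; this step is of the more downhill half. Beside two other classes computed alike, from the most downhill on, each with its median reaction energy and the median of how far the bonds have come at its saddle points: a hydroboration of an alkyne by a free monomeric borane, boron and hydrogen adding to one side over four centres, 92 steps: -48.9 kcal/mol, 28%; a retro-Diels-Alder loss of carbon dioxide from the bicyclic adduct of a 2-pyrone and an alkene, 246 steps: -9.5 kcal/mol, 54%; this step's class, 35 steps: -6.4 kcal/mol, 37%. On a next step of this step's class allow for 6 points to either side of the class's median: eight of ten or more of its steps lie within that; less far the more downhill that next step is.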